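`C[S@@:7]([CH2:2][C:4](c1c(F)c(F)c(F)c(F)c1F)=[CH2:3])=[O:8]`

On sulfur S7 sit a methyl group and the oxygen O8, and S7 is also bonded to the methylene carbon C2, which is joined to the alkene carbon C4; C4 bears a pentafluorophenyl group and a double bond to the terminal methylene C3: `C[S@@:7]([CH2:2][C:4](c1c(F)c(F)c(F)c(F)c1F)=[CH2:3])=[O:8]>>C[S:7][O:8][CH2:3][C:4](c1c(F)c(F)c(F)c(F)c1F)=[CH2:2]`. As drawn, from left to right, this step is a [2,3]-sigmatropic rearrangement of an allylic sulfoxide or selenoxide (the Mislow-Evans type).

The reactant is a sulfoxide, with three groups on S7: the methyl, O8 and C2. It is drawn with a defined configuration at that sulfur. The product is a sulfenate ester: S7 now has two groups and no stereo mark, and O8 stands between S7 and C3. The new bond is C3-O8, which joins the oxygen to the terminal methylene of the alkene. The bond lost is C2-S7, the link from sulfur to the carbon chain. S7-O8 drops to a single bond. C3-C4 also drops to a single bond, and C4-C2 rises to a double bond. C2 is therefore the terminal methylene of the product alkene, and C3 is the methylene on oxygen. Both of these carbons carry two hydrogens in reactant and product alike. The aromatic group on C4 has a fluorine on each of its five free ring carbons. At the saddle point, S7, O8, C3, C4 and C2 form a ring of five atoms.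

Nothing was optimised in a solvent model: the gas-phase geometries are kept, and the energy in such a model is computed on them as they are; as its zero a barrier has the reactant at its lowest located minimum; every barrier here is an electronic energy at B3LYP-D3(BJ)/def2-SVP. For this step a barrier of 16.1 kcal/mol in the gas phase stands beside one of 17.8 kcal/mol in a conductor-like polarizable continuum model of acetonitrile: the change of medium shifts the barrier by +1.7 kcal/mol. Taking the 157 counted steps of the class together, the shifts centre on a median of +2.8 kcal/mol, with eight of ten inside +1.9 kcal/mol to +3.4 kcal/mol; this step is one of the counted; it lies below that span. As for a further step of this class, the barrier in the conductor-like model of acetonitrile is estimated as the one in the gas phase plus 2.8 kcal/mol, in most cases within 0.9 kcal/mol, the span's greatest distance from the median; the margin takes up the spread of the shift: how near a continuum model comes to a real solvent is another matter. Taking this step as the case, 16.1 kcal/mol plus 2.8 kcal/mol is 18.9 kcal/mol; the calculation in the conductor-like model of acetonitrile gives 17.8 kcal/mol, and that leaves 1.1 kcal/mol, outside the margin; without the 2.8 kcal/mol of the rule the gap is 1.7 kcal/mol.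

How often such an estimate holds was counted on some computed cases of the class; for further cases it may hold less often.

On the same geometries the more reliable ωB97M-V/def2-TZVP gives this step a gas-phase barrier of 27.0 kcal/mol.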